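What did the forecaster think on first seeing these structures? Take a look yourself, because you have the same drawing in front of you: `CC(C)/[CH:9]=[S+:3]/[O-:7].c1coc([CH:6]=[CH2:5])n1>>CC(C)[C@H:9]1[S:3][O:7][CH2:5][C@H:6]1c1ncco1`. The forecaster thought of a three-atom dipole closing onto a two-atom vinyl unit.

The step drawn here, read from left to right, is a 1,3-dipolar cycloaddition of a sulfine (a thiocarbonyl oxide) to an alkene.

Before going on, read the drawing with care. Partner A is `CC(C)/[CH:9]=[S+:3]/[O-:7]`, which bears S3, O7 and C9, and partner B is `[CH2:5]=[CH:6]c1ncco1`, which bears C5 and C6. In partner A you see C9 double-bonded to S3, and S3 also bonded to O7; the positive formal charge stands on S3 and the negative one on O7. C9 carries the isopropyl group. In partner B, C6 carries the oxazole ring and C5 is the methylene end. Two bonds form, C9-C6 and O7-C5, while C9-S3 and C6-C5 each drop to a single bond. The product ring has five atoms: C9, S3, O7, C5 and C6.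

Now follow the reasoning from there. The forecaster reasoned that O7 should be the nucleophilic end, and that C5 should be electron-poor through conjugation with the oxazole ring. It expected O7-C5 to be the shorter of the two forming bonds at the transition state. The forecaster judged that the isopropyl group on C9 and the oxazole ring on C6 would keep C9-C6 long. What about the height of the climb? The forecaster reasoned that a strong drive from two pi bonds turning into two sigma bonds would offset the cost in entropy. It thought the sulfine would be a fairly reactive dipole and the vinyl oxazole a moderately activated alkene. And the look of the transition state? The forecaster concluded that one bond partly formed and the other still long would make it central.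

Now open the calculation. What does the path look like? The path has a single stage, and its saddle point has a single imaginary frequency of 438i cm-1.

How long are the new contacts at that saddle point? The optimised structure has C9-C6 at 2.35 Å at the transition state. The forecast of 2.30 Å for C9-C6 came out 0.05 Å too short, which counts as a hit. And the carbon-oxygen contact? Here you find O7-C5 at 1.95 Å. The forecast of 2.08 Å for O7-C5 came out 0.13 Å too long, which counts as a hit. For scale, the path ends with C9-C6 at 1.56 Å at the product end of the path and O7-C5 at 1.41 Å.

Lengths alone leave you short of a description of the bonding, so turn to the electrons. The charges are IAO charges and the bond orders are of Wiberg's kind, in the IAO basis, at B3LYP-D3(BJ)/def2-SVP. At the saddle point you read a bond order of 0.31 for C9-C6 at the transition state and a bond order of 0.45 for O7-C5. The bonds of the two partners show a bond order of 1.34 for C9-S3, a bond order of 1.41 for C6-C5 and a bond order of 1.09 for S3-O7. How far has each new bond come? C9-C6 stands at 32% of its change in bond order, and O7-C5 stands at 45% of its change in bond order. The two forming bonds have made 39% of their change in bond order on average. The blind forecast that the transition state would be central does not hold: the transition state is early.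

Energies come next, and here barriers are counted from the complex of the two partners; unless something else is named they are given in free energy (low modes after Grimme, 1 atm), in the gas phase, at PBE0-D3(BJ)/def2-TZVP//B3LYP-D3(BJ)/def2-SVP. What do the partners pay to reach their saddle-point shapes? The electronic distortion energy of partner B at B3LYP-D3(BJ)/def2-SVP in the gas phase, 8.3 kcal/mol, is smaller than that of partner A, 13.7 kcal/mol. Now bring in the contact between them: next comes an electronic interaction energy of -16.8 kcal/mol between the two distorted partners at the transition state at B3LYP-D3(BJ)/def2-SVP in the gas phase. For the step as a whole, the calculation gives a reaction energy of -18.0 kcal/mol in free energy (low modes after Grimme, 1 atm) between the minima at the two ends of the path at PBE0-D3(BJ)/def2-TZVP//B3LYP-D3(BJ)/def2-SVP in the gas phase.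

And how high is the barrier itself? The barrier in free energy (low modes after Grimme, 1 atm) above the complex of the two partners in the gas phase, always with the saddle point and the minima on both sides as optimised at B3LYP-D3(BJ)/def2-SVP, comes to 16.8 kcal/mol at B3LYP-D3(BJ)/def2-SVP, 19.7 kcal/mol at B3LYP/6-31G(d), 23.7 kcal/mol at B3LYP-D3(BJ)/def2-TZVP, 18.3 kcal/mol at M06-2X/6-31G(d) and 21.8 kcal/mol at PBE0-D3(BJ)/def2-TZVP. The blind forecast of 22.0 kcal/mol for the barrier in free energy (low modes after Grimme, 1 atm) above the complex of the two partners at PBE0-D3(BJ)/def2-TZVP//B3LYP-D3(BJ)/def2-SVP in the gas phase came out 0.2 kcal/mol too high, which counts as a hit.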